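Take the bonds that have to be made and broken, and read them off the labelled reaction `Cl[C:9]#[N+:5][O-:2].CO[C:3]1=[CH:1]CCCC1=O>>CO[C@@:3]12C(=O)CCC[C@@H:1]1[O:2][N:5]=[C:9]2Cl`. What has to be made? Two new bonds: C9-C3 forms and O2-C1 forms. What has to give way? Nothing is cut outright here, and no atom leaves either reactant. C9-N5 drops to a double bond from the triple bond drawn in the chlorinated reactant, and C3-C1 drops to a single bond from the double bond of the six-membered ring. O2-N5 is drawn single on both sides of the arrow.

Now go through the atoms with the drawing in front of you. In the chlorinated reactant you see a chain that runs from the chlorine through C9 and N5 to O2, with a formal positive charge on N5 and a formal negative charge on O2. The two ends of the reacting part of that chain are C9 and O2. In the cyclic reactant, C3 carries the methoxy group and stands next to the ketone carbon, whereas C1 carries one hydrogen and stands next to a methylene group. Which end goes to which? As drawn, C9 ends up on C3 and O2 ends up on C1. So C3, which has three neighbours in the reactant, takes a fourth and bears no hydrogen. C1 keeps its hydrogen and takes on an oxygen neighbour.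

What does the product look like? A new five-membered ring of C3, C1, O2, N5 and C9 shares the edge between C3 and C1 with the six-membered ring, and the formal charges are gone. The chlorine stays on C9, and the ketone and the methoxy group are untouched. At the saddle point the reacting atoms form a ring of five atoms.

No structure was relaxed in a solvent: each number there rests on single points at the gas-phase geometries and is set against the gas phase; energies are electronic, at B3LYP-D3(BJ)/def2-SVP, the barrier counted from the complex of the two partners; 0.5 kcal/mol or less counts as about the same.

The calculation finds a barrier of 13.7 kcal/mol in the gas phase.

In the conductor-like model acetonitrile lowers the barrier by 0.9 kcal/mol and toluene lowers it by 0.5 kcal/mol: the second counts as about the same as in the gas phase.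

In SMD acetonitrile lowers the barrier by 1.1 kcal/mol and toluene lowers it by 0.1 kcal/mol: the second counts as about the same as in the gas phase.

The conductor-like model and SMD lie within 0.5 kcal/mol of each other in the barrier, for each solvent.

The charges are IAO charges.

The labelled atoms are C9, N5 and O2 of the chlorinated reactant, along with C3 and C1 of the cyclic reactant; at them C9-C3 forms, O2-C1 forms, C9-N5 drops to a double bond and C3-C1 drops to a single bond.

At the transition state the labelled atoms bear 0.30 e less charge, signs aside, than at the reactant end of the path.

In every 100 steps computed alike whose labelled atoms bear over 0.10 e less charge, signs aside, at the transition state, acetonitrile in the conductor-like model lowers the barrier in 31, raises it in 34 and leaves it about the same in 35: this step belongs to the 31 with the lower barrier; in SMD acetonitrile lowers this step's barrier.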